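How high is the barrier for the step `CNC(=O)[CH2:8][CH2:4][S@@:3](C)=[O:1]>>CNC(=O)[CH:8]=[CH2:4].C[S:3][OH:1]`, and what does its transition state look like?

Let us begin with what a forecaster could see: the structures, the bonds that change, the level and the medium. It could see no energy, no length and no bond order from the calculation. Look at the left side as it looked. S3 carries O1, a methyl group and C4. C4 is a methylene joined to C8, and C8 bears H8 and the carbonyl carbon of the amide group. On the right side stand two molecules. One holds C8 and C4 with the amide group, and the other holds the methyl group, S3, O1 and H8. Three drawn bonds change: H8-O1 forms, and H8-C8 and C4-S3 break. C8-C4 rises to a double bond, and S3-O1 drops to a single bond.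

The step drawn here, read from left to right, is a sulfoxide syn elimination.

From these structures the forecaster reasoned that O1 would act as an internal base and reach over to H8. It expected the electron pairs to shift in one motion. The forecaster reasoned that the amide carbonyl on C8 would make H8 more acidic. That group should also stabilise the partial negative character expected at C8. The forecaster concluded that the barrier should lie below that of a plain alkyl sulfoxide. The forecaster expected C4-S3 to be stretched at the transition state but still present. It expected H8-O1 to be partway to a full bond. The forecaster judged that bond making and bond breaking would be balanced. The transition state should then sit near the middle of the path.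

Now we can open the calculation and take one bond at a time, beginning with the bond to sulfur. The optimised structures have C4-S3 measuring 1.86 Å at the reactant end of the path, beside C4-S3 measuring 2.38 Å at the transition state. The forecast of 2.25 Å for C4-S3 was 0.13 Å too short, which counts as a hit.

Turn next to the hydrogen and its new partner. The calculation shows H8-O1 measuring 0.98 Å at the product end of the path, beside H8-O1 measuring 1.26 Å at the transition state. Concerning the oxygen end of the transfer, the forecast of 1.30 Å for H8-O1 was 0.04 Å too long, which counts as a hit. The carbon end of the same transfer shows H8-C8 measuring 1.10 Å at the reactant end of the path, against H8-C8 measuring 1.36 Å at the transition state.

Lengths are one measure of a changing bond, and bond orders are another. Bond orders are Wiberg bond orders in the IAO basis and charges are IAO charges, at B3LYP-D3(BJ)/def2-SVP. The saddle point carries a bond order of 0.43 for H8-O1 at the transition state, a bond order of 0.44 for H8-C8 and a bond order of 0.44 for C4-S3. Between the two carbons stands a bond order of 1.35 for C8-C4.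

How far have the bonds come on the way across? The three forming and breaking bonds have made 52% of their change in bond order on average, with a synchronicity of 0.98 at the transition state. The blind forecast that the transition state would be central holds: the transition state is central. The path has a single stage.

The charges on the two atoms of the sulfoxide group give one more view of the same point. S3 carries 1.04 e on S3 at the reactant end of the path, beside 0.64 e on S3 at the transition state. O1 carries -0.87 e on O1 at the reactant end of the path, beside -0.69 e on O1 at the transition state.

What remains is the height of the step, which was your question in the first place. Barriers are counted from the reactant at its lowest located minimum; unless something else is named they are given in electronic energy, in the gas phase, at ωB97M-V/def2-TZVP//B3LYP-D3(BJ)/def2-SVP. Across the whole step the calculation places a reaction energy in electronic energy between the separate, relaxed molecules of the two sides at ωB97M-V/def2-TZVP//B3LYP-D3(BJ)/def2-SVP in the gas phase that comes to 21.6 kcal/mol. For the climb to the saddle point it gives a barrier in electronic energy above the reactant at its lowest located minimum at ωB97M-V/def2-TZVP//B3LYP-D3(BJ)/def2-SVP in the gas phase that comes to 36.9 kcal/mol. The blind forecast of 27.0 kcal/mol for the barrier in electronic energy above the reactant at its lowest located minimum at ωB97M-V/def2-TZVP//B3LYP-D3(BJ)/def2-SVP in the gas phase was 9.9 kcal/mol too low.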